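Begin with what the forecaster could see, and what it could not. It had the two structures, the bonds that change, the level and the medium. It had no number from the calculation. So what do the structures offer you?

As drawn, from left to right, this step is an addition of a singlet carbene to an alkyne (a cyclopropene forms).

Partner A is `[Cl:3][C:6][Cl:5]`, which bears Cl3, Cl5 and C6, and partner B is `[CH:1]#[C:7]COCC`, which bears C1 and C7. In partner A, C6 carries both chlorines, Cl3 and Cl5. In partner B, C1 is the terminal carbon of the triple bond, and C7 carries a methylene group attached to the ether oxygen. Two bonds must form, C6-C1 and C6-C7. The drawn product has a three-membered ring.

What did the forecaster make of this? It reasoned that the two chlorines would tame the carbene by lone-pair donation into its empty orbital. It thought that this would leave an electrophilic carbon facing a nucleophilic alkyne. The forecaster argued that a triple bond would be a poorer donor than a double bond. It reasoned that the ether oxygen would drain further electron density from the alkyne. Both effects should make the addition slower than one to a simple alkene, and the forecaster guessed its barrier from that.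

Then the geometry. The forecaster pictured an approach in which the two new bonds would develop unequally. It reasoned that C6 would attach first to the terminal carbon C1. That would put the developing positive character on C7, and C7 should bear it well with its alkyl substituent. C6-C1 should therefore be distinctly shorter than C6-C7 at the transition state. The forecaster judged the step strongly exergonic and concluded that the transition state should be early, with both forming bonds still long.

Now open the calculation. What does the path look like? The path has a single stage. Before you read any height, you need the terms of the count. The level is ωB97M-V/def2-TZVP//B3LYP-D3(BJ)/def2-SVP in the gas phase and the energies are given in free energy (low modes after Grimme, 1 M), unless something else is named; a barrier is counted from the complex of the two partners.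

How high is the climb? The calculation arrives at a barrier in free energy (low modes after Grimme, 1 M) above the complex of the two partners at ωB97M-V/def2-TZVP//B3LYP-D3(BJ)/def2-SVP in the gas phase that comes to 8.8 kcal/mol. The blind forecast of 14.0 kcal/mol for the barrier in free energy (low modes after Grimme, 1 M) above the complex of the two partners at ωB97M-V/def2-TZVP//B3LYP-D3(BJ)/def2-SVP in the gas phase came out 5.2 kcal/mol too high.

Turn now to the transition state, and take the bond from C6 to the terminal carbon. The optimised structure has C6-C1 at 2.54 Å at the transition state. The forecast of 2.15 Å for C6-C1 came out 0.39 Å too short.

And the bond to the internal carbon? In the same structure you find C6-C7 at 2.12 Å. The forecast of 2.50 Å for C6-C7 came out 0.38 Å too long. Set the two side by side: C6-C7 at the transition state, 2.12 Å, is shorter than C6-C1, 2.54 Å. For scale, compare C6-C1 at 1.45 Å at the product end of the path and C6-C7 at 1.46 Å.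

Distances are one measure, and you also want bond orders and charges. Charges are IAO charges and bond orders are Wiberg bond orders in the IAO basis, at B3LYP-D3(BJ)/def2-SVP. What has happened to the charge on each partner? Partner A has taken up 0.16 e of charge at the transition state, and partner B has given up 0.16 e of charge at the transition state.

How far have the forming bonds come? The saddle point carries a C6-C1 bond order of 0.29 at the transition state and a C6-C7 bond order of 0.31. The bonds around the reacting carbons show a C1-C7 bond order of 2.55, a Cl3-C6 bond order of 1.17 and a C6-Cl5 bond order of 1.19. Put the forming bonds on a scale from reactant to product: C6-C1 stands at 26% of its change in bond order, and C6-C7 stands at 29% of its change in bond order. On average the two forming bonds stand at 27% of their change in bond order.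

Where does that place the saddle point along the path? The blind forecast that the transition state would be early holds: this is an early transition state.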